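Start with the drawing, before any energy: `COc1cccc([S@H+:2][SiH2-:7])c1>>COc1cccc([S:2][SiH3:7])c1`. On the left, S2 carries a positive formal charge and three groups: H2, Si7 and a benzene ring, which has a methoxy group meta to the sulfur. Si7 carries a negative formal charge and two further hydrogens. On the right, both charges are gone, S2 carries the ring and Si7, and Si7 carries three hydrogens. So H2 has to move: the Si7-H2 bond forms and the S2-H2 bond breaks.

The step drawn here, read from left to right, is a shift of a hydrogen from sulfur to silicon in the Lewis adduct of a silylene with a single thiol molecule, the second half of the insertion into the S-H bond, computed in the gas phase.

What has to be known before a barrier means anything? Which kind of energy is quoted? From which point is it counted? How far does the number move from one kind of energy to the next?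

First the convention: unless something else is named, barriers are counted from the reactant at its lowest located minimum and given in electronic energy, in the gas phase, at ωB97M-V/def2-TZVP//B3LYP-D3(BJ)/def2-SVP. On that footing the step faces a barrier of 17.9 kcal/mol at ωB97M-V/def2-TZVP//B3LYP-D3(BJ)/def2-SVP in the gas phase, in electronic energy, above the reactant at its lowest located minimum.

A sceptic asks next what the vibrations do to that number. With zero-point energy included, the calculation has a barrier of 15.7 kcal/mol at ωB97M-V/def2-TZVP//B3LYP-D3(BJ)/def2-SVP in the gas phase, in electronic energy with zero-point energy, above the reactant at its lowest located minimum.

The enthalpy of activation is the enthalpy of the saddle point minus the enthalpy of the reactant, with vibrational and thermal terms counted in both. For this step, the same saddle point carries a barrier of 15.5 kcal/mol at ωB97M-V/def2-TZVP//B3LYP-D3(BJ)/def2-SVP in the gas phase, in enthalpy, above the reactant at its lowest located minimum.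

And what about free energy? The step then has a barrier of 15.4 kcal/mol at ωB97M-V/def2-TZVP//B3LYP-D3(BJ)/def2-SVP in the gas phase, in free energy (harmonic, 1 atm), above the reactant at its lowest located minimum.

Does the treatment of the low modes matter? Here the calculation returns a barrier of 15.6 kcal/mol at ωB97M-V/def2-TZVP//B3LYP-D3(BJ)/def2-SVP in the gas phase, in free energy (low modes after Grimme, 1 atm), above the reactant at its lowest located minimum.

Does the standard state matter as well? With the other standard state, the harmonic treatment brings a barrier of 15.4 kcal/mol at ωB97M-V/def2-TZVP//B3LYP-D3(BJ)/def2-SVP in the gas phase, in free energy (harmonic, 1 M), above the reactant at its lowest located minimum. Beside it stands a barrier of 15.6 kcal/mol at ωB97M-V/def2-TZVP//B3LYP-D3(BJ)/def2-SVP in the gas phase, in free energy (low modes after Grimme, 1 M), above the reactant at its lowest located minimum.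

One question remains: where does the count begin? The drawing has one reactant species, so there is no pair of partners to separate. Every number so far starts from the reactant at its lowest located minimum. The end of the path itself is a starting point of its own, and from there the count comes to a barrier of 17.9 kcal/mol at ωB97M-V/def2-TZVP//B3LYP-D3(BJ)/def2-SVP in the gas phase, in electronic energy, above the minimum at the reactant end of the path.

Where does the step lead? The step ends with a reaction energy of -47.0 kcal/mol at ωB97M-V/def2-TZVP//B3LYP-D3(BJ)/def2-SVP in the gas phase, in electronic energy, between the minima at the two ends of the path. A second calculation gives a reaction energy of -45.4 kcal/mol at B3LYP-D3(BJ)/def2-SVP in the gas phase, in electronic energy, between the minima at the two ends of the path.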